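`C1CC1[N+:4](=[CH2:9])[O-:5].COC[N:8]=[CH2:7]`

The ring to watch has five atoms, N4, O5, C7, N8 and C9, and they stand in this reaction: `C1CC1[N+:4](=[CH2:9])[O-:5].COC[N:8]=[CH2:7]>>COC[N:8]1[CH2:9][N:4](C2CC2)[O:5][CH2:7]1`.

As drawn, from left to right, this step is a 1,3-dipolar cycloaddition of a nitrone to an imine.

On the left are two separate molecules. The nitrone has a methylene carbon, C9, double-bonded to N4, which carries a formal plus charge. O5 hangs on N4 with a formal minus charge, and a cyclopropyl group sits on N4 as well. The imine has its double bond between N8 and another methylene carbon, C7, and a methoxymethyl group sits on N8. On the right is one molecule: a saturated ring of two carbons, two nitrogens and one oxygen, with no formal charge on any atom. Two bonds are new on that side. C9-N8 forms, joining the methylene carbon of the nitrone to the nitrogen of the imine. O5-C7 forms, joining the oxygen of the nitrone to the methylene carbon of the imine. The two double bonds of the left side are gone: C9-N4 drops to a single bond, and N8-C7 drops to a single bond. Each of those two pairs of atoms stays joined on the right.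

The level is B3LYP-D3(BJ)/def2-SVP in the gas phase, for geometries and harmonic frequencies too; in this class two molecules become one; each reaction energy is the difference between the separate, relaxed molecules of the two sides: what the product side has, less what the reactant side has; 298.15 K, every species an ideal gas at 1 atm. In electronic energy the reaction energy is -26.2 kcal/mol, in free energy -8.8 kcal/mol: this step's correction comes to +17.4 kcal/mol. The entropy term alone comes to +13.9 kcal/mol: the product is one molecule where two moved and turned freely, and that motion is now vibration; zero-point energy and thermal enthalpy make up the other +3.5 kcal/mol of the correction. For the 22,021 computed steps of whatever class in which two molecules become one, the largest with 28 non-hydrogen atoms, the middle one of the corrections is +18.1 kcal/mol; four in five stay between +16.1 kcal/mol and +19.7 kcal/mol; for a step whose class is not counted, that gives: electronic reaction energy plus 18.1 kcal/mol, margin 2.0 kcal/mol. The margin is too narrow for some kinds of joining, though, whose correction is only about 15 kcal/mol. Counting this class alone, 73 steps give a median correction of +17.6 kcal/mol, four in five between +17.0 kcal/mol and +18.6 kcal/mol; this step's own correction lies inside that range. For a further step of the class: add 17.6 kcal/mol to its electronic reaction energy to obtain the one in free energy; margin 1.0 kcal/mol, as far as that range reaches from the median; a margin here is on the correction alone, not on the reaction energy's own accuracy. For this step the count of molecules alone leads to -8.1 kcal/mol, the calculation to -8.8 kcal/mol: a gap of 0.7 kcal/mol, inside the count's margin of 2.0 kcal/mol. By the class's median, -26.2 kcal/mol plus 17.6 kcal/mol, the estimate for this step is -8.6 kcal/mol: a gap of 0.2 kcal/mol to the computed -8.8 kcal/mol, inside the class's margin of 1.0 kcal/mol; of the two the class's rule lands nearer.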